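`c1coc([C:4](=[O:3])[SiH3:9])n1>>c1coc([C:4][O:3][SiH3:9])n1`

`CC(=O)c1ccc([C:4](=[O:3])[SiH3:9])cc1>>CC(=O)c1ccc([C:4][O:3][SiH3:9])cc1`

As drawn, from left to right, either reaction is a 1,2-shift of silicon from carbon to oxygen in an acylsilane.

The oxazol-2-yl member and the 4-acetylphenyl member share the same reacting core. C4 is a carbonyl carbon, double-bonded to O3, and it carries Si9, a silicon with three hydrogens on it. Each starting material is therefore an acylsilane with a ring on its carbonyl carbon. In both reactions the new bond Si9-O3 forms, Si9-C4 breaks and C4-O3 drops to a single bond.

The one thing changed is the ring group, and it sits directly on C4, the atom that gives up silicon. In the oxazol-2-yl member that group is an oxazole, a five-membered ring holding one oxygen and one nitrogen, joined through the ring carbon between those two atoms. In the 4-acetylphenyl member it is a six-membered benzene ring with an acetyl group on the ring carbon opposite the point of attachment. That acetyl group has a carbonyl of its own, drawn unchanged on both sides of the arrow.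

Each product is a carbene: C4 ends up bonded to O3 and to the ring, and the silyl group sits on O3.

A gap is called only where it is larger than 1.0 kcal/mol; the level and the medium stay the same throughout: B3LYP-D3(BJ)/def2-SVP, in the gas phase; the two barriers have the same kind of zero: the reactant at its lowest located minimum; no structure is optimised anew for the other kind of energy: geometries and harmonic frequencies are those of B3LYP-D3(BJ)/def2-SVP; a zero-point-corrected energy holds the electronic energy and the zero-point energy of the harmonic vibrations.

For the oxazol-2-yl member the barrier in electronic energy is 39.4 kcal/mol, for the 4-acetylphenyl member it is 35.7 kcal/mol; the 4-acetylphenyl member's is the lower by 3.7 kcal/mol.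

In the zero-point-corrected energy, the oxazol-2-yl member has a barrier of 38.8 kcal/mol and the 4-acetylphenyl member one of 35.3 kcal/mol; the 4-acetylphenyl member's is the lower by 3.5 kcal/mol.

Going from electronic energy to the zero-point-corrected energy, the barrier of the oxazol-2-yl member moves by -0.6 kcal/mol, that of the 4-acetylphenyl member by -0.4 kcal/mol; with its sign, as the 4-acetylphenyl member's barrier less the oxazol-2-yl member's, the gap reads -3.7 kcal/mol and then -3.5 kcal/mol: a move of 0.2 kcal/mol.

For the 98 pairs counted in this class, which 80 reactions make up, barriers move by 1.0 kcal/mol in the median, gaps by 0.1 kcal/mol, each taken without its sign; in eight of ten pairs the gap moves by 0.2 kcal/mol at most; among the 60 pairs with a called gap in electronic energy the order is the same in the zero-point-corrected energy for 59, the other way round for none and too close to call for 1; this pair is one of those counted.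

Should a further pair of this class come up, what the gap is in electronic energy serves as the estimate in the zero-point-corrected energy, and eight of ten stay within 0.2 kcal/mol of that; against a gap's 0.1 kcal/mol, a barrier's own median move is 1.0 kcal/mol: twice as much or more; what is counted is what the change of the kind of energy does to a pair's gap, not the error of the harmonic treatment.

This pair's gap moves by 0.2 kcal/mol, within the allowance of 0.2 kcal/mol; the 4-acetylphenyl member has the lower barrier in electronic energy and in the zero-point-corrected energy alike: the order holds.

How often such an estimate holds was counted on some computed cases of the class; for further cases it may hold less often.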